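In `c1ccc([C:8]#[N+:3][CH2-:7])cc1.CCOC[C:6]#[CH:5]>>CCOC[C:6]1=[CH:5][C:8](c2ccccc2)=[N:3][CH2:7]1`, as drawn, a phenyl ring is attached to C8 and an ethoxymethyl group to C6, while C5 bears one hydrogen and C7 two. As drawn, from left to right, this step is a 1,3-dipolar cycloaddition of a nitrile ylide to an alkyne. The first molecule, `c1ccc([C:8]#[N+:3][CH2-:7])cc1`, is a nitrile ylide built on the chain C8, N3, C7. C8 is joined to N3 by a triple bond and to the phenyl ring by a single bond. N3 bears a formal positive charge, and C7, the methylene end, a formal negative charge. The phenyl ring is the one substituent on this chain. The second molecule, `CCOC[C:6]#[CH:5]`, is an uncharged alkyne with its triple bond between C5 and C6. C5 is the terminal carbon. C6 is bonded to a methylene carbon, and an ether oxygen links that carbon to an ethyl group, so the oxygen stands one carbon away from the triple bond. Two new carbon-carbon bonds join the molecules. C8-C5 forms between the carbon with the phenyl ring and the terminal alkyne carbon. C7-C6 forms between the methylene end and the carbon with the ethoxymethyl group. In the same step, C5-C6 drops to a double bond. The product `CCOC[C:6]1=[CH:5][C:8](c2ccccc2)=[N:3][CH2:7]1` is an uncharged five-membered ring with one nitrogen, and it holds a carbon-carbon double bond and a carbon-nitrogen double bond. In it C8 bears the phenyl ring, C6 the ethoxymethyl group, C5 one hydrogen and C7 two hydrogens, and C5 stands between C8 and C6 while C7 stands between N3 and C6. Counted from the separated molecules; in this class two molecules meet at the saddle point; all at B3LYP-D3(BJ)/def2-SVP in the gas phase, the geometries and harmonic frequencies too. Vibrations keep half a quantum each even at absolute zero: the zero-point energy; its change on the way to the saddle point goes into the barrier. The barrier goes from 5.1 kcal/mol in electronic energy to 5.8 kcal/mol with zero-point energy: by +0.7 kcal/mol. 31 reactions of the class are counted: their median correction is +0.7 kcal/mol, and four of five run from +0.4 kcal/mol to +1.1 kcal/mol. Among these reactions a correction of +0.7 kcal/mol brought the electronic barrier to the one with zero-point energy, within a margin of 0.4 kcal/mol, in at least four cases in five. For this reaction the sum is 5.8 kcal/mol, the computed barrier 5.8 kcal/mol: a gap of 0.0 kcal/mol, inside the margin.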